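Which bonds have to be made and which broken, and between which labelled atoms, as you read `O=c1o[cH:8][c:9](-c2ccccc2)[cH:3][cH:5]1.Br[C:6]#[CH:1]>>O=C1O[C@H:8]2[C:9](c3ccccc3)=[CH:3][C@@H:5]1[CH:1]=[C:6]2Br`? As drawn, from left to right, this step is a Diels-Alder reaction of a 2-pyrone with an alkyne.

On the left you have two molecules. `O=c1ccc(-c2ccccc2)co1` is the pyrone, a six-membered ring of five carbons and one oxygen, with a carbonyl group and a phenyl group on it. `C#CBr` is the alkyne, with a bromine on one end of its triple bond and a hydrogen on the other. On the right you have one molecule, `O=C1O[C@@H]2C(Br)=C[C@H]1C=C2c1ccccc1`.

What is new on the product side? Two bonds form, C5-C1 and C8-C6. And what is gone? No bond is drawn as breaking. Inside the old ring, C9-C8 and C5-C3 each drop to a single bond, and C3-C9 rises to a double bond. C1-C6 drops from a triple bond to a double bond.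

What sits at the reacting atoms? The ring oxygen stands on C8, and the carbonyl carbon stands on C5. C6 carries the bromine, and C1 carries the hydrogen. The phenyl group stands on C9, right beside C8.

What shape do you get on the right? C5 and C8 are now bridgeheads, linked by three bridges of two atoms each: C3 and C9, C1 and C6, and the carbonyl carbon with the ring oxygen.

A reaction energy here is the product side's energy less the reactant side's, taken between the separate, relaxed molecules of the two sides; throughout this class two molecules become one; everything here is at B3LYP-D3(BJ)/def2-SVP in the gas phase, the geometries and harmonic frequencies too. This step's reaction energy is -45.1 kcal/mol in electronic energy and -41.0 kcal/mol with zero-point energy: a correction of +4.1 kcal/mol. Zero-point energy is what vibrations hold even at absolute zero; one molecule made from two has more vibrations than the two had together. Over 22,029 computed steps of every class in which two molecules become one (up to 28 non-hydrogen atoms), the correction has a median of +4.5 kcal/mol, and four in five lie between +3.4 kcal/mol and +5.6 kcal/mol; for a step whose class is not counted, that gives: electronic reaction energy plus 4.5 kcal/mol, margin 1.1 kcal/mol. That margin comes from the classes counted, most of them cycloadditions, and holds less often outside them. In this one class 389 steps are counted: median correction +4.1 kcal/mol, four fifths of them between +3.7 kcal/mol and +4.6 kcal/mol; the step told here stands inside that range. The class's rule gives a further step's reaction energy with zero-point energy as its electronic reaction energy plus 4.1 kcal/mol, give or take 0.5 kcal/mol, that range's farthest reach from its median; a margin here is on the correction alone, not on the reaction energy's own accuracy. For this step the coarser estimate is -40.6 kcal/mol, the computed value -41.0 kcal/mol: 0.4 kcal/mol away, inside the coarser rule's margin of 1.1 kcal/mol. With the class's median, -45.1 kcal/mol plus 4.1 kcal/mol, the estimate for this step, -41.0 kcal/mol, meets the computed value to the tenth; on this step the class's rule is the closer of the two.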